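`CC(C)(C)[CH2:3][S:9][S@@:2](C)=[O:4]>>C[S:2][OH:4].CC(C)(C)[CH:3]=[S:9]`

`C[S@:2](=[O:4])[S:9][CH2:3]c1ccccc1>>C[S:2][OH:4].c1ccc([CH:3]=[S:9])cc1`

As drawn, from left to right, either reaction is a syn elimination of a thiosulfinate over five centres, giving a thiocarbonyl compound and a sulfenic acid.

What stays the same in both reactions is the thiosulfinate unit and everything that happens to it. In the tert-butyl member and the phenyl member alike, S2 carries a methyl group and O4 and is bonded to S9, and S9 is bonded to C3, a methylene carbon with two hydrogens, of which H3 is the one that moves. The reacting atoms O4, S2, S9, C3 and H3 form a ring of five atoms at the transition state. H3 passes from carbon to oxygen: H3-C3 breaks and H3-O4 forms, while S9-S2 breaks in the same step. C3-S9 rises to a double bond, and S2-O4 drops to a single bond. The one group that differs stands on C3: a tert-butyl group in the tert-butyl member, a phenyl ring in the phenyl member. The group therefore stands directly on an atom that loses a bond. The products are one shared sulfenic acid, holding the methyl group, S2, O4 and H3, and a thiocarbonyl compound with C3 double-bonded to S9, carrying the tert-butyl group or the phenyl ring.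

Two barriers that lie 1.0 kcal/mol or less apart count as too close to call; no structure is optimised anew in the solvent model: the geometries are the gas-phase ones; a barrier means, for both members, the height above the reactant at its lowest located minimum; electronic energy and the level B3LYP-D3(BJ)/def2-SVP apply to every barrier here.

The tert-butyl member's barrier stands at 16.5 kcal/mol and the phenyl member's at 15.1 kcal/mol in the gas phase: the phenyl member has the lower barrier, by 1.4 kcal/mol.

In a conductor-like polarizable continuum model of toluene the barrier is 17.2 kcal/mol for the tert-butyl member and 15.3 kcal/mol for the phenyl member, a gap of 1.9 kcal/mol with the phenyl member as the lower.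

Between the gas phase and the conductor-like model of toluene the two barriers move by +0.7 kcal/mol (the tert-butyl member) and +0.2 kcal/mol (the phenyl member): the gap (the phenyl member's barrier less the tert-butyl member's) goes from -1.4 kcal/mol to -1.9 kcal/mol and so moves by 0.5 kcal/mol.

For the 79 pairs counted in this class, which 61 reactions make up, the median size of a barrier's move is 0.5 kcal/mol, that of a gap's move 0.2 kcal/mol; 0.4 kcal/mol or less is the move of eight gaps in ten; counted over the 40 pairs whose gap is called in the gas phase: the same order in the conductor-like model of toluene in 36, the other order in none, too close to call in 4; the count takes in this pair too.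

When a further pair of the class is taken up, what the gap is in the gas phase serves as the estimate in the conductor-like model of toluene, and eight of ten stay within 0.4 kcal/mol of that; against a gap's 0.2 kcal/mol, a barrier's own median move is 0.5 kcal/mol: twice as much or more; these numbers leave aside how near the continuum model comes to the truth.

For this pair the gap's move is 0.5 kcal/mol: beyond the 0.4 kcal/mol that covers eight cases of ten; the pair's order holds: the phenyl member has the lower barrier in the gas phase and in the conductor-like model of toluene.

How often such an estimate holds was counted on some computed cases of the class; for further cases it may hold less often.

Oxidised sulfur needs a larger basis than def2-SVP. On the same geometries the more reliable ωB97M-V/def2-TZVP gives gas-phase barriers of 27.3 kcal/mol for the tert-butyl member and 25.9 kcal/mol for the phenyl member.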